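`C[c:8]1[n:3][cH:2][n:6](C)[cH:9]1`

Two bonds carry this step: C2-C8 forms and N6-C2 breaks. The starting material `C[c:8]1[cH:9][n:6](C)[cH:2][n:3]1` is a five-membered ring that holds two nitrogens, N3 and N6, with one methyl group on N6 and another on C8. With its labels it reads `C[c:8]1[n:3][cH:2][n:6](C)[cH:9]1`. In that ring C2 stands between N3 and N6, and C8 is joined to N3 and C9. Once C2 is let go by N6 and taken up by C8, the atoms C2, N3 and C8 make a ring of three, and C9 and N6 hang outside it as a chain on C8. That is the product `C/[N:6]=[CH:9]/[C@:8]1(C)[CH:2]=[N:3]1`, where C8 now bears four substituents: its methyl group, C2, N3 and C9. At the saddle point the reacting atoms form a ring of four atoms.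

A five-membered ring is given up and a three-membered ring is made. How high is the barrier for such a change, and how does the answer depend on the level at which the energy is taken? The saddle point and the two minima beside it were optimised at B3LYP-D3(BJ)/def2-SVP, and every other level is a single point on those same structures. For the numbers, energies are given in electronic energy at B3LYP-D3(BJ)/def2-SVP in the gas phase, unless something else is named, and a barrier is counted from the minimum at the reactant end of the path.

For the climb, with the saddle point and the minima on both sides kept as optimised at B3LYP-D3(BJ)/def2-SVP, the barrier in electronic energy above the minimum at the reactant end of the path in the gas phase comes to 109.9 kcal/mol at B3LYP-D3(BJ)/def2-SVP, 109.8 kcal/mol at B3LYP/def2-SVP, 110.7 kcal/mol at M06-2X/def2-TZVP and 109.6 kcal/mol at ωB97M-V/def2-TZVP.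

What does the product cost against the starting ring? At the level of the geometries the calculation gives a reaction energy in electronic energy between the minima at the two ends of the path at B3LYP-D3(BJ)/def2-SVP in the gas phase that comes to 62.7 kcal/mol. With the same basis set the calculation gives a reaction energy in electronic energy between the minima at the two ends of the path at B3LYP/def2-SVP//B3LYP-D3(BJ)/def2-SVP in the gas phase that comes to 62.4 kcal/mol. The next level yields a reaction energy in electronic energy between the minima at the two ends of the path at M06-2X/def2-TZVP//B3LYP-D3(BJ)/def2-SVP in the gas phase that comes to 59.1 kcal/mol. The remaining level yields a reaction energy in electronic energy between the minima at the two ends of the path at ωB97M-V/def2-TZVP//B3LYP-D3(BJ)/def2-SVP in the gas phase that comes to 59.3 kcal/mol.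

How does the barrier move from one level to the next? Taking the levels in the same order, the calculation shows that in electronic energy in the gas phase, the change from B3LYP-D3(BJ)/def2-SVP to B3LYP/def2-SVP//B3LYP-D3(BJ)/def2-SVP moves the barrier, counted from the minimum at the reactant end of the path, by 0.2 kcal/mol, which counts as about the same. Next, in electronic energy in the gas phase, the change from B3LYP-D3(BJ)/def2-SVP to M06-2X/def2-TZVP//B3LYP-D3(BJ)/def2-SVP moves the barrier, counted from the minimum at the reactant end of the path, by 0.7 kcal/mol, which counts as about the same. Finally, in electronic energy in the gas phase, the change from B3LYP-D3(BJ)/def2-SVP to ωB97M-V/def2-TZVP//B3LYP-D3(BJ)/def2-SVP moves the barrier, counted from the minimum at the reactant end of the path, by 0.3 kcal/mol, which counts as about the same.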